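`CC(=O)/[CH:3]=[CH:5]\[CH2:1][O:4][C:6](C(F)(F)F)=[NH:9]`

C3 carries an acetyl group and is double-bonded to C5. C5 is bonded to the methylene carbon C1. C1 is bonded to O4, and C6 carries O4, the trifluoromethyl group and a double bond to N9. The reaction as drawn is `CC(=O)/[CH:3]=[CH:5]\[CH2:1][O:4][C:6](C(F)(F)F)=[NH:9]>>CC(=O)[C@@H:3]([CH:5]=[CH2:1])[NH:9][C:6](C(F)(F)F)=[O:4]`.

As drawn, from left to right, this step is a [3,3]-sigmatropic rearrangement of an allylic imidate to an amide (the Overman type).

Which bonds change? N9-C3 forms and O4-C1 breaks. C6-O4 rises to a double bond and N9-C6 drops to a single bond. C1-C5 rises to a double bond and C5-C3 drops to a single bond. At the transition state the reacting atoms form a ring of six atoms, in a chair shape.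

What should the groups do to the climb? The forecaster reasoned that the trifluoromethyl group would make N9 a weaker nucleophile and would raise the barrier a little. The forecaster mistook C3 for the carbon that the acetyl group makes electrophilic, which in this enone is the β carbon C5, and so expected the group to pay back part of that rise.

What should drive the step? The forecaster expected the change from imidate to amide to supply the driving force, with a stronger carbon-oxygen double bond and a stabilised amide. The forecaster thought the ketone would give up its conjugation with C5-C3 and that the less substituted alkene would cost something too. The forecaster concluded that these losses would trim the exothermicity and would leave the step clearly downhill.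

How high is the barrier? What follows is electronic energy at ωB97M-V/def2-TZVP on geometries from B3LYP-D3(BJ)/def2-SVP in the gas phase, with each barrier counted from the reactant at its lowest located minimum, wherever nothing else is named. The calculation finds a barrier of 40.9 kcal/mol above the reactant at its lowest located minimum, in electronic energy at ωB97M-V/def2-TZVP//B3LYP-D3(BJ)/def2-SVP in the gas phase. The blind forecast of 27.0 kcal/mol for the barrier in electronic energy above the reactant at its lowest located minimum at ωB97M-V/def2-TZVP//B3LYP-D3(BJ)/def2-SVP in the gas phase turned out 13.9 kcal/mol too low.

What does the kind of energy do to that figure? Zero-point energy is the first correction, and with it the step shows a barrier of 39.8 kcal/mol above the reactant at its lowest located minimum, in electronic energy with zero-point energy at ωB97M-V/def2-TZVP//B3LYP-D3(BJ)/def2-SVP in the gas phase. Enthalpy comes next, with a barrier of 39.4 kcal/mol above the reactant at its lowest located minimum, in enthalpy at ωB97M-V/def2-TZVP//B3LYP-D3(BJ)/def2-SVP in the gas phase. Free energy follows with a barrier of 41.4 kcal/mol above the reactant at its lowest located minimum, in free energy (harmonic, 1 atm) at ωB97M-V/def2-TZVP//B3LYP-D3(BJ)/def2-SVP in the gas phase. The treatment of the low modes gives a barrier of 40.9 kcal/mol above the reactant at its lowest located minimum, in free energy (low modes after Grimme, 1 atm) at ωB97M-V/def2-TZVP//B3LYP-D3(BJ)/def2-SVP in the gas phase.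

The standard state of a free energy for a dissolved species is the reference concentration or pressure at which every species is taken to stand. On the concentration scale the harmonic treatment has a barrier of 41.4 kcal/mol above the reactant at its lowest located minimum, in free energy (harmonic, 1 M) at ωB97M-V/def2-TZVP//B3LYP-D3(BJ)/def2-SVP in the gas phase. The low-mode treatment has a barrier of 40.9 kcal/mol above the reactant at its lowest located minimum, in free energy (low modes after Grimme, 1 M) at ωB97M-V/def2-TZVP//B3LYP-D3(BJ)/def2-SVP in the gas phase.

From where is the climb counted? All of these start from the reactant at its lowest located minimum. The path itself starts at another minimum, and from that point the calculation has a barrier of 30.7 kcal/mol above the minimum at the reactant end of the path, in electronic energy at ωB97M-V/def2-TZVP//B3LYP-D3(BJ)/def2-SVP in the gas phase.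

Where does the step lead? The step ends with a reaction energy of -20.0 kcal/mol between the minima at the two ends of the path, in electronic energy at ωB97M-V/def2-TZVP//B3LYP-D3(BJ)/def2-SVP in the gas phase. A second level has a reaction energy of -20.2 kcal/mol between the minima at the two ends of the path, in electronic energy at B3LYP-D3(BJ)/def2-SVP in the gas phase. The other count has a reaction energy of -16.4 kcal/mol between the reactant and the product, each at its lowest located minimum, in electronic energy at ωB97M-V/def2-TZVP//B3LYP-D3(BJ)/def2-SVP in the gas phase. The blind forecast of -16.0 kcal/mol for the reaction energy in electronic energy between the reactant and the product, each at its lowest located minimum at ωB97M-V/def2-TZVP//B3LYP-D3(BJ)/def2-SVP in the gas phase turned out 0.4 kcal/mol too high, which counts as a hit.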